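The bonds are the same on both sides of this step, and the start and the end are drawn alike: `c1ccc(N[C:7](=[O:1])[N:3]2[CH2:4][CH2:2][CH:5]([CH2:6][CH2:8]2)[C@@H:9](c2c(c3ccccc3s2)C)C)cn1`. The step is a piperidine ring passing out of its chair. The ring in motion runs C2-C4-N3-C8-C6-C5. At N3 it carries C7, the carbon of a urea: C7 holds O1 by a double bond and also bears a nitrogen attached to a pyridine ring. At C5 it carries C9, a carbon bearing a methyl group and a methyl-substituted benzothiophene, joined through the carbon beside the sulfur. Both energies and geometries are those of the neural network potential OrbMol v2. The drawing leaves several matters open. Which way does C9 point from C5 in the chair, and does that chair lie below the other? What shape does the ring take on leaving it? How far does the urea at N3-C7 depart from flat? What does the passage cost, where does it end, and is the other chair reached?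

The chair is the one in which C9 on C5 is axial. Whether this chair is the lower of the two was not computed. A chair lies at the start and a twist-boat at the end. The ring's puckering amplitude moves from 0.54 Å through 0.63 Å in the transition state to 0.75 Å. The departure from flat about N3-C7 measures about 10° at the saddle. The potential mimics ωB97M-V in def2-TZVPD. Each of these points also carries an energy. Values are gas-phase electronic energy, counted from the starting form. The ring makes a climb of 2.9 kcal/mol to the saddle point. The path was traced from one initial conformer. The end lies at -0.2 kcal/mol against the start, which counts as level. The step stops before the opposite chair, which was not computed.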